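The bonds to make and break come straight off the drawing, `C[N-:7][N+:8]#[C:3]c1ccccc1.CS(=O)(=O)[C:9]#[N:1]>>CS(=O)(=O)[c:9]1[n:7](C)[n:8][c:3](-c2ccccc2)[n:1]1`: C3-N1 and N7-C9 form, and nothing has to break outright. C3-N8 and N1-C9 go in as triple bonds and stay in the product as ring bonds. In the first partner, N7 carries the methyl group and a formal negative charge, N8 carries a formal positive charge, and C3 carries the phenyl ring. In the second partner, C9 carries the methylsulfonyl group. The product is a five-membered ring with those three groups on N7, C3 and C9.

As drawn, from left to right, this step is a 1,3-dipolar cycloaddition of a nitrile imine to a cyano group.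

The saddle point and the minima on either side of it were optimised at B3LYP-D3(BJ)/def2-SVP, and every other level in this account is a single point on those structures. When I read a barrier in a paper, I want to know what level stands behind it. How high is the barrier for this pair? How far does that number shift when the same structures go to another level? Here the level is B3LYP-D3(BJ)/def2-SVP in the gas phase, energies are told in electronic energy and a barrier is measured from the complex of the two partners, save where something else is named.

Take the shifts before the barriers, beginning with a change of basis set alone: going from B3LYP-D3(BJ)/def2-SVP to B3LYP-D3(BJ)/6-31G(d)//B3LYP-D3(BJ)/def2-SVP, in electronic energy in the gas phase, lowers the barrier, counted from the complex of the two partners, by 1.2 kcal/mol. Now change the functional and keep the basis set: going from B3LYP-D3(BJ)/def2-SVP to PBE0-D3(BJ)/def2-SVP//B3LYP-D3(BJ)/def2-SVP, in electronic energy in the gas phase, moves the barrier, counted from the complex of the two partners, by 0.6 kcal/mol: the two values count as about the same. Keep that new functional and change the basis set: going from B3LYP-D3(BJ)/def2-SVP to PBE0-D3(BJ)/def2-TZVP//B3LYP-D3(BJ)/def2-SVP, in electronic energy in the gas phase, moves the barrier, counted from the complex of the two partners, by 0.3 kcal/mol: the two values count as about the same. Two levels remain, each with a functional and a basis set of its own. In the first of them, going from B3LYP-D3(BJ)/def2-SVP to M06-2X/6-311+G(d,p)//B3LYP-D3(BJ)/def2-SVP, in electronic energy in the gas phase, raises the barrier, counted from the complex of the two partners, by 1.1 kcal/mol. In the second, going from B3LYP-D3(BJ)/def2-SVP to ωB97X-D/6-311+G(d,p)//B3LYP-D3(BJ)/def2-SVP, in electronic energy in the gas phase, moves the barrier, counted from the complex of the two partners, by 0.2 kcal/mol: the two values count as about the same.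

Now the barriers themselves, in the same order. The starting value for this pair is a barrier of 2.3 kcal/mol at B3LYP-D3(BJ)/def2-SVP in the gas phase, in electronic energy, above the complex of the two partners. The change of basis set leaves a barrier of 1.1 kcal/mol at B3LYP-D3(BJ)/6-31G(d)//B3LYP-D3(BJ)/def2-SVP in the gas phase, in electronic energy, above the complex of the two partners. The change of functional brings a barrier of 1.7 kcal/mol at PBE0-D3(BJ)/def2-SVP//B3LYP-D3(BJ)/def2-SVP in the gas phase, in electronic energy, above the complex of the two partners. Its partner entry is a barrier of 2.0 kcal/mol at PBE0-D3(BJ)/def2-TZVP//B3LYP-D3(BJ)/def2-SVP in the gas phase, in electronic energy, above the complex of the two partners. The last two entries are a barrier of 3.4 kcal/mol at M06-2X/6-311+G(d,p)//B3LYP-D3(BJ)/def2-SVP in the gas phase, in electronic energy, above the complex of the two partners and a barrier of 2.5 kcal/mol at ωB97X-D/6-311+G(d,p)//B3LYP-D3(BJ)/def2-SVP in the gas phase, in electronic energy, above the complex of the two partners.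

What about the far end of the path, where the ring stands finished? Again the order stays the same, and the starting entry is a -87.2 kcal/mol reaction energy at B3LYP-D3(BJ)/def2-SVP in the gas phase, in electronic energy, between the minima at the two ends of the path. Next on the list comes a -87.4 kcal/mol reaction energy at B3LYP-D3(BJ)/6-31G(d)//B3LYP-D3(BJ)/def2-SVP in the gas phase, in electronic energy, between the minima at the two ends of the path. The following pair of entries is a -98.6 kcal/mol reaction energy at PBE0-D3(BJ)/def2-SVP//B3LYP-D3(BJ)/def2-SVP in the gas phase, in electronic energy, between the minima at the two ends of the path and a -94.0 kcal/mol reaction energy at PBE0-D3(BJ)/def2-TZVP//B3LYP-D3(BJ)/def2-SVP in the gas phase, in electronic energy, between the minima at the two ends of the path. The list closes with a -90.8 kcal/mol reaction energy at M06-2X/6-311+G(d,p)//B3LYP-D3(BJ)/def2-SVP in the gas phase, in electronic energy, between the minima at the two ends of the path and a -94.7 kcal/mol reaction energy at ωB97X-D/6-311+G(d,p)//B3LYP-D3(BJ)/def2-SVP in the gas phase, in electronic energy, between the minima at the two ends of the path.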